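The bonds that have to be made and broken stand in the drawn step `CC[CH2:6][C:3](=O)[N:9]=[N+:1]=[N-:8]>>CC[CH2:6][N:9]=[C:3]=O.[N:1]#[N:8]`. C6-N9 forms. C6-C3 breaks, and N9-N1 breaks.

The step drawn here, read from left to right, is a Curtius rearrangement.

What is the reactant? It is the acyl azide `CC[CH2:6][C:3](=O)[N:9]=[N+:1]=[N-:8]`, one molecule with a straight chain of four carbons. The carbonyl carbon C3 stands at the end of that chain and carries three partners: the oxygen, the methylene carbon C6 and the nitrogen N9. From N9 runs a line of three nitrogens, N9, N1 and N8, drawn with two double bonds. N1 bears a formal positive charge and N8 a formal negative one.

What sits at the reacting atoms beyond these bonds? C6 carries two hydrogens and an ethyl group, and none of these bonds stands among those that change. The oxygen on C3 is drawn with a double bond on both sides of the arrow. The ethyl group and the oxygen are the only substituents, as drawn.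

What has to go? C6-C3 breaks, which takes the carbonyl carbon away from the propyl chain. N9-N1 breaks, which separates N1 and N8 from the rest of the molecule. One molecule becomes two.

What is new in the products? They are propyl isocyanate, `CC[CH2:6][N:9]=[C:3]=O`, and dinitrogen, `[N:1]#[N:8]`. The new bond C6-N9 gives C6 a nitrogen as its partner in place of C3. N9 now bears C6 and C3, and C3-N9 rises to a double bond, so C3 carries two double bonds, one to N9 and one to the oxygen. N1-N8 rises to a triple bond, and neither nitrogen bears a formal charge.

In this class one molecule passes through the saddle point; level, geometries and harmonic frequencies: B3LYP-D3(BJ)/def2-SVP; an ideal gas, 298.15 K, 1 atm; barriers count from the reactant at its lowest located minimum. A Gibbs free energy of activation adds to the electronic barrier the changes in zero-point energy, thermal enthalpy and, times minus the temperature, entropy. This reaction's barrier: 36.4 kcal/mol in electronic energy, 32.9 kcal/mol in free energy; the correction is -3.5 kcal/mol. One molecule keeps its translation and nearly all its rotation: the entropy term alone comes to -1.1 kcal/mol. 220 reactions of the class are counted: their median correction is -3.6 kcal/mol, and four of five run from -4.9 kcal/mol to -3.1 kcal/mol; here it lies inside that range. Among these reactions a correction of -3.6 kcal/mol brought the electronic barrier to the one in free energy, within a margin of 1.3 kcal/mol, in at least four cases in five. What the median correction gives here, 32.8 kcal/mol, misses the computed 32.9 kcal/mol by 0.1 kcal/mol: inside the margin. With the geometries unchanged, a better level, ωB97M-V/def2-TZVP, gives this step an electronic barrier of 27.7 kcal/mol.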